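The bonds to be made and broken can be read off the labels of this reaction: `CC[C@@H:1](C)[c:7]1[n:5][o:2][c:8](=O)[o:9]1>>CC[C@@H:1](C)[N:5]=[C:7]=[O:9].O=[C:8]=[O:2]`. The step drawn here, read from left to right, is a loss of carbon dioxide from a dioxazolone to an isocyanate (the Lossen type). On the left stands one molecule, the dioxazolone `CC[C@@H](C)c1noc(=O)o1`. On the right stand two, the isocyanate `CC[C@@H](C)N=C=O` and carbon dioxide `O=C=O`. The dioxazolone is a five-membered ring of two carbons, two oxygens and one nitrogen, and one carbonyl oxygen sits outside the ring.

Now the changes, atom by atom. C1-N5 forms. C1-C7 breaks, N5-O2 breaks and C8-O9 breaks. That makes one bond formed and three broken. Two of the broken bonds, N5-O2 and C8-O9, lie in the ring. The third, C1-C7, lies outside it and joins the ring to its side chain. Cutting the two ring bonds divides the ring into two pieces. N5, C7 and O9 stay joined as one piece, and C1 ends up on its nitrogen end. O2 and C8 make up the other piece, and the carbonyl oxygen stays on C8 and leaves with them. C7-O9 rises to a double bond, and O2-C8 rises to a double bond.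

Each reacting atom can be followed through its neighbours. C1 starts bonded to C7 and ends bonded to N5. N5 starts bonded to C7 and O2 and ends bonded to C7 and C1. C7 starts with C1, N5 and O9 as neighbours and ends with N5 and O9. C8 starts with O2, O9 and the carbonyl oxygen and ends with O2 and the carbonyl oxygen.

As for what the step bears at these atoms, the one substituent is the sec-butyl group, with C1 as its attachment carbon. C1 carries a hydrogen, a methyl group and an ethyl group, and it keeps all three on both sides of the arrow. With the ring carbon or the nitrogen as its fourth partner, C1 has four different groups, and it is drawn as a defined stereocentre in the reactant and in the isocyanate. N5, O2 and O9 carry only their neighbours in the ring, and C8 carries the carbonyl oxygen.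

Counted from the minimum at the reactant end of the path, the energies are electronic, at B3LYP-D3(BJ)/def2-SVP in the gas phase; how far a bond has come is measured by the share made of its change in Wiberg bond order from end to end of the path. This step's barrier is 36.8 kcal/mol and its reaction energy -45.1 kcal/mol. The saddle point in numbers: C1-N5 2.22 Å (bond order 0.14), C1-C7 1.58 Å (bond order 0.79), N5-O2 1.94 Å (bond order 0.34) and C8-O9 2.15 Å (bond order 0.19). There the four forming and breaking bonds have come 45% of their way on the mean; in its class, 206 steps computed alike, the median is 45% and eight of ten lie between 44% and 46%: this step lies at that median. Of these steps the half with a reaction energy of -46.1 kcal/mol or under has its saddle points at a median of 45%, the other half at 45%: within a point of each other: in this class the two halves do not part; this step is of the less downhill half. Beside two other classes computed alike, from the most downhill on, each with its median reaction energy and the median of how far the bonds have come at its saddle points: this step's own class, 206 steps: -46.1 kcal/mol, 45%; 195 steps of the kind a rearrangement of an isocyanide to a nitrile: -19.3 kcal/mol, 61%; 482 steps of the kind a retro-hetero-Diels-Alder loss of carbon dioxide from a 3,6-dihydro-2-pyranone to a diene: -0.4 kcal/mol, 53%. A next step of this step's class has one point to allow for around the class's median: eight of ten or more of its steps keep within that.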